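`C=C/[CH:8]=[N+:1](/C)[O-:5].C[C:4](C(F)(F)F)=[CH2:6]`

What is the barrier of this step, and how many different numbers can that one word stand for? In the nitrone, C8 carries a vinyl group and one hydrogen, while N1 carries a methyl group and O5. In the alkene, C4 carries a methyl group and a trifluoromethyl group, and C6 is a methylene end. Drawn in full, the reaction is `C=C/[CH:8]=[N+:1](/C)[O-:5].C[C:4](C(F)(F)F)=[CH2:6]>>C=C[C@H:8]1[N:1](C)[O:5][CH2:6][C@@:4]1(C)C(F)(F)F`. The new bonds are C8-C4 and O5-C6. C8-N1 drops to a single bond, and so does C4-C6. In the product, C8, N1, O5, C6 and C4 make up a ring of five atoms. As drawn, from left to right, this step is a 1,3-dipolar cycloaddition of a nitrone to an alkene.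

From the structures one would expect the trifluoromethyl group to lower the empty orbital of the alkene and so lower the barrier somewhat. The forecaster reasoned that building a quaternary carbon next to that group would push the barrier back up, and that conjugation of the vinyl group with the nitrone would do the same. The forecaster expected a strong release of energy from two pi bonds giving way to two sigma bonds. It reasoned that the adjacent quaternary and tertiary centres of the product would cost some of this, and that the lost conjugation of the vinyl group would also cost something.

The level is ωB97M-V/def2-TZVP//B3LYP-D3(BJ)/def2-SVP in the gas phase, the energies are given in electronic energy and a barrier is counted from the separated molecules, unless something else is named. The answer starts from the bare electronic energy, where the calculation finds an 18.0 kcal/mol barrier at ωB97M-V/def2-TZVP//B3LYP-D3(BJ)/def2-SVP in the gas phase, in electronic energy, above the separated molecules. On the height of this climb, the blind forecast of 17.0 kcal/mol for the barrier in electronic energy above the separated molecules at ωB97M-V/def2-TZVP//B3LYP-D3(BJ)/def2-SVP in the gas phase lies 1.0 kcal/mol under the calculated value and counts as a hit.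

The first choice is the kind of energy. Zero-point energy is the vibrational energy that a molecule keeps even in its lowest state. With that term included, the saddle point stands at a 19.2 kcal/mol barrier at ωB97M-V/def2-TZVP//B3LYP-D3(BJ)/def2-SVP in the gas phase, in electronic energy with zero-point energy, above the separated molecules. The next kind gives an 18.5 kcal/mol barrier at ωB97M-V/def2-TZVP//B3LYP-D3(BJ)/def2-SVP in the gas phase, in enthalpy, above the separated molecules. Going on to free energy yields a 33.2 kcal/mol barrier at ωB97M-V/def2-TZVP//B3LYP-D3(BJ)/def2-SVP in the gas phase, in free energy (harmonic, 1 atm), above the separated molecules. The treatment of the low modes brings a 33.3 kcal/mol barrier at ωB97M-V/def2-TZVP//B3LYP-D3(BJ)/def2-SVP in the gas phase, in free energy (low modes after Grimme, 1 atm), above the separated molecules. The standard state is the remaining choice of this kind, with a 31.3 kcal/mol barrier at ωB97M-V/def2-TZVP//B3LYP-D3(BJ)/def2-SVP in the gas phase, in free energy (harmonic, 1 M), above the separated molecules and a 31.4 kcal/mol barrier at ωB97M-V/def2-TZVP//B3LYP-D3(BJ)/def2-SVP in the gas phase, in free energy (low modes after Grimme, 1 M), above the separated molecules as its two entries.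

The second choice is where the count starts. The two partners also form a complex, and from this minimum the calculation has a 23.8 kcal/mol barrier at ωB97M-V/def2-TZVP//B3LYP-D3(BJ)/def2-SVP in the gas phase, in electronic energy, above the complex of the two partners. In free energy, the same start carries a 27.7 kcal/mol barrier at ωB97M-V/def2-TZVP//B3LYP-D3(BJ)/def2-SVP in the gas phase, in free energy (harmonic, 1 M), above the complex of the two partners.

Now the step's destination, the isoxazolidine ring. The two sides differ by a -29.2 kcal/mol reaction energy at ωB97M-V/def2-TZVP//B3LYP-D3(BJ)/def2-SVP in the gas phase, in electronic energy, between the separate, relaxed molecules of the two sides. The blind forecast of -22.0 kcal/mol for the reaction energy in electronic energy between the separate, relaxed molecules of the two sides at ωB97M-V/def2-TZVP//B3LYP-D3(BJ)/def2-SVP in the gas phase lies 7.2 kcal/mol over the calculated value. The path itself has a -18.6 kcal/mol reaction energy at ωB97M-V/def2-TZVP//B3LYP-D3(BJ)/def2-SVP in the gas phase, in electronic energy, between the minima at the two ends of the path. The geometry method returns a -10.5 kcal/mol reaction energy at B3LYP-D3(BJ)/def2-SVP in the gas phase, in electronic energy, between the minima at the two ends of the path.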